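`Br/[CH:5]=[CH:6]/[CH:2]=[CH2:1].c1cc(C[CH:9]=[O:4])co1`

Notes to self. Start with the ring: six reacting atoms, C1, C2, C6, C5, O4 and C9, closed in the exo transition state of this step: `Br/[CH:5]=[CH:6]/[CH:2]=[CH2:1].c1cc(C[CH:9]=[O:4])co1>>Br[C@H:5]1[CH:6]=[CH:2][CH2:1][C@H:9](Cc2ccoc2)[O:4]1`. As drawn, from left to right, this step is a hetero-Diels-Alder reaction of a diene with a heterodienophile.

Reading the drawing: C1 is the methylene end of the open chain and C5 is the carbon that carries bromine. C9 is the aldehyde carbon, O4 is its oxygen, and a methylene links C9 to the five-membered oxygen ring, which stays outside the reacting atoms. Two bonds form, the new bonds C1-C9 and C5-O4. C2-C6 rises to a double bond. C1-C2 and C6-C5 each drop to a single bond, and C9-O4 drops to a single bond as well.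

One saddle point, and several numbers can be called its barrier. What is the barrier at the reference setting? Where does the count begin? What happens to the number when the energy is taken at another level on the same geometries?

Here the level is ωB97M-V/def2-TZVP//B3LYP-D3(BJ)/def2-SVP in the gas phase, energies are told in electronic energy and a barrier is measured from the separated molecules, save where something else is named. For this saddle point the calculation gives a barrier of 22.9 kcal/mol in electronic energy above the separated molecules at ωB97M-V/def2-TZVP//B3LYP-D3(BJ)/def2-SVP in the gas phase.

Now the starting point. The two molecules also have a minimum as a pair, and the same saddle point can be counted from there. That count comes to a barrier of 25.4 kcal/mol in electronic energy above the complex of the two partners at ωB97M-V/def2-TZVP//B3LYP-D3(BJ)/def2-SVP in the gas phase.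

How far apart do the two zeros lie on the geometry level itself? Counted from the complex of the two partners the barrier in electronic energy at B3LYP-D3(BJ)/def2-SVP in the gas phase is 4.0 kcal/mol higher than counted from the separated molecules. One caution: in a basis of this size each partner borrows the other's basis functions once the two are close, which lowers the complex and the transition state by a few kcal/mol against the separated molecules (basis-set superposition).

Next, keep the structures fixed and change only the method used for the energy. On the geometries optimised at B3LYP-D3(BJ)/def2-SVP, the saddle point's and those of the minima on both sides, the barrier in electronic energy above the separated molecules in the gas phase comes to 17.6 kcal/mol at B3LYP-D3(BJ)/def2-SVP, 26.5 kcal/mol at B3LYP/6-31G(d), 16.3 kcal/mol at B3LYP-D3(BJ)/6-31G(d), 15.6 kcal/mol at PBE0-D3(BJ)/def2-SVP and 22.9 kcal/mol at ωB97M-V/def2-TZVP.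

Each of the other levels can also be set against the one that made the geometries. Taking the three in turn, in electronic energy in the gas phase, the change from B3LYP-D3(BJ)/def2-SVP to B3LYP/6-31G(d)//B3LYP-D3(BJ)/def2-SVP raises the barrier, counted from the separated molecules, by 8.9 kcal/mol. Next, in electronic energy in the gas phase, the change from B3LYP-D3(BJ)/def2-SVP to B3LYP-D3(BJ)/6-31G(d)//B3LYP-D3(BJ)/def2-SVP lowers the barrier, counted from the separated molecules, by 1.3 kcal/mol. Then, in electronic energy in the gas phase, the change from B3LYP-D3(BJ)/def2-SVP to PBE0-D3(BJ)/def2-SVP//B3LYP-D3(BJ)/def2-SVP lowers the barrier, counted from the separated molecules, by 2.0 kcal/mol.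

Where does the step lead? The product is `Br[C@H:5]1[CH:6]=[CH:2][CH2:1][C@H:9](Cc2ccoc2)[O:4]1`, a six-membered ring that holds O4, with bromine on C5 and the side chain on C9.

This step has a reaction energy that comes to -31.6 kcal/mol in electronic energy between the minima at the two ends of the path at B3LYP-D3(BJ)/def2-SVP in the gas phase. The same step has a reaction energy that comes to -32.4 kcal/mol in electronic energy between the minima at the two ends of the path at ωB97M-V/def2-TZVP//B3LYP-D3(BJ)/def2-SVP in the gas phase.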